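`C[Si](C)(C)C[N:1]=[N+:5]=[N-:6].C1[CH:7]=[CH:9]1`

Five atoms make the ring in which the bonds change: N1, N5, N6, C9, C7. I trace it on `C[Si](C)(C)C[N:1]=[N+:5]=[N-:6].C1[CH:7]=[CH:9]1>>C[Si](C)(C)C[N:1]1[N:5]=[N:6][C@H:9]2C[C@@H:7]12`. The azide is `C[Si](C)(C)C[N:1]=[N+:5]=[N-:6]`. Its three nitrogens stand in a row, and N1 carries the methylene group that leads to silicon. The alkene is `[CH:9]1=[CH:7]C1`, a ring of three carbons with its double bond at C7-C9.

I commit to the bonds. N1-C7 forms. N6-C9 forms. That joins both ends of the azide to both ends of the alkene. C7-C9 drops to a single bond. N1-N5 drops to a single bond. The product is `C[Si](C)(C)C[N:1]1[N:5]=[N:6][C@H:9]2C[C@H:7]21`, in which the small carbon ring shares C7-C9 with the new nitrogen ring. At the saddle point the reacting atoms form a ring of five atoms.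

The saddle point and the minima on both sides were optimised at B3LYP-D3(BJ)/def2-SVP in the gas phase. All other levels are single points on those geometries.

Now my questions. How high is the barrier at the geometry's own level? What do the other levels give for it? By how much does each differ from the geometry's own level?

A convention comes before any number: unless something else is named, an energy here is an electronic energy at B3LYP-D3(BJ)/def2-SVP in the gas phase, and a barrier is counted from the separated molecules.

I start at home, where the climb comes out as a barrier in electronic energy above the separated molecules at B3LYP-D3(BJ)/def2-SVP in the gas phase that comes to 7.6 kcal/mol. Next on my row I find a barrier in electronic energy above the separated molecules at B3LYP/6-31G(d)//B3LYP-D3(BJ)/def2-SVP in the gas phase that comes to 12.4 kcal/mol. I move on and meet a barrier in electronic energy above the separated molecules at M06-2X/6-31G(d)//B3LYP-D3(BJ)/def2-SVP in the gas phase that comes to 10.6 kcal/mol. The last family has three basis sets. I begin with a barrier in electronic energy above the separated molecules at ωB97X-D/def2-SVP//B3LYP-D3(BJ)/def2-SVP in the gas phase that comes to 11.1 kcal/mol. Then comes a barrier in electronic energy above the separated molecules at ωB97X-D/6-311+G(d,p)//B3LYP-D3(BJ)/def2-SVP in the gas phase that comes to 12.3 kcal/mol. I end the row with a barrier in electronic energy above the separated molecules at ωB97X-D/def2-TZVP//B3LYP-D3(BJ)/def2-SVP in the gas phase that comes to 14.4 kcal/mol.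

The reaction energy is a separate matter. At home the calculation gives a reaction energy of -56.0 kcal/mol in electronic energy between the separate, relaxed molecules of the two sides at B3LYP-D3(BJ)/def2-SVP in the gas phase. At the end of my row stands a reaction energy of -56.2 kcal/mol in electronic energy between the separate, relaxed molecules of the two sides at ωB97X-D/def2-TZVP//B3LYP-D3(BJ)/def2-SVP in the gas phase.

Now the shifts, in the same order. In electronic energy in the gas phase, the change from B3LYP-D3(BJ)/def2-SVP to B3LYP/6-31G(d)//B3LYP-D3(BJ)/def2-SVP raises the barrier, counted from the separated molecules, by 4.9 kcal/mol. In electronic energy in the gas phase, the change from B3LYP-D3(BJ)/def2-SVP to M06-2X/6-31G(d)//B3LYP-D3(BJ)/def2-SVP raises the barrier, counted from the separated molecules, by 3.1 kcal/mol. In electronic energy in the gas phase, the change from B3LYP-D3(BJ)/def2-SVP to ωB97X-D/def2-SVP//B3LYP-D3(BJ)/def2-SVP raises the barrier, counted from the separated molecules, by 3.5 kcal/mol. In electronic energy in the gas phase, the change from B3LYP-D3(BJ)/def2-SVP to ωB97X-D/6-311+G(d,p)//B3LYP-D3(BJ)/def2-SVP raises the barrier, counted from the separated molecules, by 4.8 kcal/mol. In electronic energy in the gas phase, the change from B3LYP-D3(BJ)/def2-SVP to ωB97X-D/def2-TZVP//B3LYP-D3(BJ)/def2-SVP raises the barrier, counted from the separated molecules, by 6.8 kcal/mol.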